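Start with the bonds to be made and broken between the labelled atoms of `Fc1cc(F)cc(/[N:1]=[CH:8]/[CH:6]=[N+:4]=[N-:2])c1>>Fc1cc(F)cc(-[n:1]2[n:2][n:4][cH:6][cH:8]2)c1`. The step drawn here, read from left to right, is a ring closure of an alpha-diazoimine to a 1,2,3-triazole. N1-N2 is the new bond, N1-C8 and C6-N4 drop to single bonds, and C8-C6 rises to a double bond. The reactant is an open chain. Its imine nitrogen N1 carries a phenyl ring with a fluorine atom at each position meta to N1, and N1 is double-bonded to C8. C8 bears one hydrogen and is singly bonded to C6, which also bears one hydrogen and is double-bonded to N4. N4 carries the formal positive charge and is double-bonded to the terminal N2, which carries the formal negative charge and has N4 as its only neighbour. N1 and N2 are the two ends of this chain. In the product, the new N1-N2 bond joins them into a ring of five atoms, N1 bears the difluorophenyl ring and both ring neighbours, and the formal charges are gone. Barriers from the reactant at its lowest located minimum, in electronic energy, in the gas phase, on geometries optimised at B3LYP-D3(BJ)/def2-SVP. Between B3LYP-D3(BJ)/def2-SVP and ωB97M-V/def2-TZVP this step's barrier moves by +2.2 kcal/mol: from 7.7 kcal/mol to 9.9 kcal/mol. The class's own record, 80 steps computed alike: a median move of +2.0 kcal/mol, eight of ten from +0.4 kcal/mol to +2.6 kcal/mol: this step lies inside that span. For a next step of this class computed alike, add the class's median to its barrier at B3LYP-D3(BJ)/def2-SVP and allow 1.6 kcal/mol either way for the barrier at ωB97M-V/def2-TZVP: the sum lay that near in eight of ten or more of the steps counted. With nothing added this step's barriers at B3LYP-D3(BJ)/def2-SVP and at ωB97M-V/def2-TZVP lie 2.2 kcal/mol apart; adding the median gives 9.7 kcal/mol and leaves 0.2 kcal/mol: within the allowance. This step is one of the 80 steps counted.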